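The reactant `CCNNN` is a chain: an ethyl group on one end nitrogen of a row of three nitrogen atoms. With labels it reads `N[NH:3][NH:1][CH2:2][CH3:5]`. The methyl carbon C5 sits on the methylene carbon C2, C2 is bonded to N1, and N1 is bonded to the middle nitrogen N3. N3 carries the hydrogen H3 and, on its other side, the terminal amino group, which keeps its place throughout. N1 bears a hydrogen of its own, which also stays where it is.

The products are `[CH2-:2]/[NH+:1]=[N:3]\N` and methane, `[CH4:5]`. For methane to leave, C2-C5 breaks, N3-H3 breaks, and C5-H3 forms. In the fragment that remains, as drawn, N3-N1 rises to a double bond, N1 carries a formal positive charge and C2 a formal negative one. At the saddle point the reacting atoms form a ring of five atoms: C5, C2, N1, N3 and H3. The saddle point and the minima on both sides of it were optimised at B3LYP-D3(BJ)/def2-SVP; every other level enters as a single point on those structures.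

Two questions are open. How high is the barrier of this step at the level of the geometries? And how does the number differ when the energy is taken at each of the other levels?

On conventions: energies are given in electronic energy at B3LYP-D3(BJ)/def2-SVP in the gas phase, unless something else is named, and a barrier is counted from the minimum at the reactant end of the path. For the methane loss, the calculation finds a barrier of 66.0 kcal/mol in electronic energy above the minimum at the reactant end of the path at B3LYP-D3(BJ)/def2-SVP in the gas phase. The neighbouring level differs in the dispersion term alone, and there the step has a barrier of 67.0 kcal/mol in electronic energy above the minimum at the reactant end of the path at B3LYP/def2-SVP//B3LYP-D3(BJ)/def2-SVP in the gas phase. Next in the series stands a barrier of 72.0 kcal/mol in electronic energy above the minimum at the reactant end of the path at M06-2X/def2-TZVP//B3LYP-D3(BJ)/def2-SVP in the gas phase. The remaining level yields a barrier of 72.0 kcal/mol in electronic energy above the minimum at the reactant end of the path at ωB97M-V/def2-TZVP//B3LYP-D3(BJ)/def2-SVP in the gas phase.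

What separates the two ends of the path? The optimisation level returns a reaction energy in electronic energy between the minima at the two ends of the path at B3LYP-D3(BJ)/def2-SVP in the gas phase that comes to 16.5 kcal/mol. With the dispersion term left out, the step shows a reaction energy in electronic energy between the minima at the two ends of the path at B3LYP/def2-SVP//B3LYP-D3(BJ)/def2-SVP in the gas phase that comes to 15.7 kcal/mol. The third level in the series has a reaction energy in electronic energy between the minima at the two ends of the path at M06-2X/def2-TZVP//B3LYP-D3(BJ)/def2-SVP in the gas phase that comes to 22.0 kcal/mol. The fourth has a reaction energy in electronic energy between the minima at the two ends of the path at ωB97M-V/def2-TZVP//B3LYP-D3(BJ)/def2-SVP in the gas phase that comes to 22.7 kcal/mol.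

The shifts against the level of the geometries come in the same order. As for dispersion, at B3LYP-D3(BJ)/def2-SVP, in electronic energy, the D3(BJ) dispersion term moves the barrier, counted from the minimum at the reactant end of the path, by 1.0 kcal/mol, which counts as about the same. For the next level, going from B3LYP-D3(BJ)/def2-SVP to M06-2X/def2-TZVP//B3LYP-D3(BJ)/def2-SVP, in electronic energy in the gas phase, raises the barrier, counted from the minimum at the reactant end of the path, by 5.9 kcal/mol. Finally, going from B3LYP-D3(BJ)/def2-SVP to ωB97M-V/def2-TZVP//B3LYP-D3(BJ)/def2-SVP, in electronic energy in the gas phase, raises the barrier, counted from the minimum at the reactant end of the path, by 6.0 kcal/mol.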